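`[BH3-:6][NH3+:9].CC(=O)OC[C:4](C(F)F)=[O:8]`

Two bonds have to form, H9-O8 and H6-C4, and two have to break, H9-N9 and B6-H6, in the reaction `[BH3-:6][NH3+:9].CC(=O)OC[C:4](C(F)F)=[O:8]>>[BH2:6][NH2:9].CC(=O)OC[C@@H:4](C(F)F)[OH:8]`. As drawn, from left to right, this step is a transfer of two hydrogens from an amine borane to a carbonyl group. In the amine borane, B6 carries three hydrogens and a formal negative charge, N9 carries three hydrogens and a formal positive charge, and the two atoms are bonded to each other. H6 is one of the hydrogens on B6; H9 is one of the hydrogens on N9. In the ketone, C4 is doubly bonded to O8 and also carries a difluoromethyl group and a methylene group, whose oxygen belongs to an acetate ester. The acetate ester and the two fluorine atoms are drawn alike on both sides of the arrow. As drawn, H6 ends on C4 and H9 ends on O8, C4-O8 drops to a single bond, and C4 becomes a stereocentre with four different substituents. On the other side of the arrow, B6 and N9 stand without formal charges, and each keeps two hydrogens.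

The level is B3LYP-D3(BJ)/def2-SVP in the gas phase and the energies are given in electronic energy, unless something else is named; a barrier is counted from the complex of the two partners. Bond orders are Wiberg bond orders in the IAO basis. The atoms to follow are H9, passing from N9 to O8, and H6, passing from B6 to C4. In the calculation, 1% into the stretch of the path in which the bonds change, the electronic energy at B3LYP-D3(BJ)/def2-SVP in the gas phase stands at 2.7 kcal/mol above the complex of the two partners; H9-O8 is 1.82 Å long (bond order 0.07), H6-C4 is 2.04 Å long (0.07), H9-N9 is 1.03 Å long (0.83), B6-H6 is 1.23 Å long (0.88). Where does the transition state lie? The transition state comes at 42% of the stretch of the path in which the bonds change. How far have the four forming and breaking bonds come at that point? The four forming and breaking bonds have made 34% of their change in bond order at the transition state, on average: by that measure (under 40% early, over 60% late) it is early; where it lies on the way, in per cent of the stretch, is another measure. How high is the transition state? The calculation gives a barrier in electronic energy above the complex of the two partners at B3LYP-D3(BJ)/def2-SVP in the gas phase that comes to 5.6 kcal/mol. Beside it stands a barrier in electronic energy above the complex of the two partners at ωB97M-V/def2-TZVP//B3LYP-D3(BJ)/def2-SVP in the gas phase that comes to 9.2 kcal/mol. Which stands further along at the transition state, B6-H6 or H9-N9? At the transition state, H9-N9 is less advanced than B6-H6. And H6-C4 against H9-N9? H6-C4 is further along than H9-N9 at the transition state. At the transition state the bonds to read are B6-H6 and H9-N9 on the one hand and H6-C4 and H9-O8 on the other. On the computed path, 42% into the stretch of the path in which the bonds change, the electronic energy at B3LYP-D3(BJ)/def2-SVP in the gas phase stands at 5.6 kcal/mol above the complex of the two partners; H9-O8 is 1.45 Å long (bond order 0.23), H6-C4 is 1.42 Å long (0.38), H9-N9 is 1.11 Å long (0.66), B6-H6 is 1.35 Å long (0.53). At 42% of that stretch the path is not yet at its end: the energy there lies 29.1 kcal/mol above the minimum at the product end of the path. The calculation finds a reaction energy in electronic energy between the minima at the two ends of the path at B3LYP-D3(BJ)/def2-SVP in the gas phase that comes to -23.5 kcal/mol.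

Do H9-O8 and H9-N9 change together or one after the other? Along the path H9-O8 and H9-N9 change together. At what point of the stretch is each of these two bonds midway through its change? H9-O8 is half changed at 50% of the stretch of the path in which the bonds change, and H9-N9 is half changed at 51% of that stretch. And the two bonds at H6? H6-C4 is half changed at 45% of that stretch, and B6-H6 is half changed at 44% of that stretch.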